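`CC(C)/[CH:4]=[S+:6]/[O-:7].CN(C)C(=O)[CH:3]=[CH2:2]>>CC(C)[C@@H:4]1[S:6][O:7][CH2:2][C@H:3]1C(=O)N(C)C`

`CC(C)/[CH:4]=[S+:6]/[O-:7].Fc1ccccc1[CH:3]=[CH2:2]>>CC(C)[C@H:4]1[S:6][O:7][CH2:2][C@@H:3]1c1ccccc1F`

The two reactions shown share their class: either one, taken from left to right as drawn, is a 1,3-dipolar cycloaddition of a sulfine (a thiocarbonyl oxide) to an alkene.

The left-hand side of the dimethylcarbamoyl member and of the 2-fluorophenyl member holds the same sulfine, `CC(C)/[CH:4]=[S+:6]/[O-:7]`: C4 carries an isopropyl group and a hydrogen and is double-bonded to S6, which bears a formal positive charge and is singly bonded to O7, which bears a formal negative charge. Beside it stands an alkene, `CN(C)C(=O)[CH:3]=[CH2:2]` in the dimethylcarbamoyl member and `Fc1ccccc1[CH:3]=[CH2:2]` in the 2-fluorophenyl member, with a double bond between C3 and the terminal methylene carbon C2. On the right-hand side stands one neutral molecule, `CC(C)[C@@H:4]1[S:6][O:7][CH2:2][C@H:3]1C(=O)N(C)C` in the dimethylcarbamoyl member and `CC(C)[C@H:4]1[S:6][O:7][CH2:2][C@@H:3]1c1ccccc1F` in the 2-fluorophenyl member, whose five-membered ring runs through C4, S6, O7, C2 and C3 and back to C4. Two bonds are new there: C4-C3 and O7-C2. C4-S6 drops to a single bond, and C3-C2 drops to a single bond; no link between two atoms is gone. The one group changed sits on C3, an atom whose bonds change, on both sides of each reaction. In the dimethylcarbamoyl member it is joined to C3 through its carbonyl carbon, which carries the oxygen and the dimethylamino nitrogen; in the 2-fluorophenyl member it is joined through a carbon of the benzene ring, with the fluorine on the neighbouring ring carbon. On the right-hand side the group stands on a ring carbon bonded to C4 and C2.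

Reactants and products keep the structures optimised at B3LYP-D3(BJ)/def2-SVP, at whichever level their energy is computed; which member has the lower, that is the more negative, reaction energy is said only for differences above 1.0 kcal/mol; for both members the reaction energy is taken between the separate, relaxed molecules of the two sides, right-hand side less left-hand side; the reaction energies compared are electronic ones, for the gas phase. The dimethylcarbamoyl member's reaction energy at M06-2X/def2-TZVP amounts to -37.1 kcal/mol, the 2-fluorophenyl member's to -35.0 kcal/mol: a difference of 2.1 kcal/mol, and the dimethylcarbamoyl member lies lower. At ωB97M-V/def2-TZVP the reaction energy of the dimethylcarbamoyl member is -36.6 kcal/mol and that of the 2-fluorophenyl member -35.1 kcal/mol: the dimethylcarbamoyl member is lower in reaction energy by 1.5 kcal/mol. On paper, the 2-fluorophenyl member's reaction forwards and the dimethylcarbamoyl member's backwards add up to an exchange, whose energy is the 2-fluorophenyl member's reaction energy less the dimethylcarbamoyl member's. Putting ωB97M-V/def2-TZVP in place of M06-2X/def2-TZVP shifts the dimethylcarbamoyl member's reaction energy by +0.5 kcal/mol and the 2-fluorophenyl member's by -0.1 kcal/mol; the difference was +2.1 kcal/mol and becomes +1.5 kcal/mol: a change of 0.6 kcal/mol. In this class, where 480 pairs of 376 reactions are counted, one reaction energy shifts by 0.6 kcal/mol and a pair's difference by 0.3 kcal/mol (median sizes); in eight pairs out of ten the difference changes by 0.7 kcal/mol at most; 354 pairs can be ranked at M06-2X/def2-TZVP, and at ωB97M-V/def2-TZVP the ranking is unchanged in 334, reversed in none and lost, as too close, in 20; this pair was itself counted. On a further pair from this class, no correction is applied: the difference at M06-2X/def2-TZVP is taken over at ωB97M-V/def2-TZVP, and eight times out of ten that misses by 0.7 kcal/mol or less; in 334 of the 354 ranked pairs the lower member stays the same; for a single reaction energy the median shift is 0.6 kcal/mol, two times the difference's 0.3 kcal/mol or more; what is measured is the change of level, not the error of either level. Held against that rule, this pair's difference changes by 0.6 kcal/mol, within the rule's 0.7 kcal/mol; the dimethylcarbamoyl member stays the lower member, at M06-2X/def2-TZVP and at ωB97M-V/def2-TZVP.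

How often such an estimate holds was counted on some computed cases of the class; for further cases it may hold less often.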